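`COC[N+:2]([B-:1](Cl)(Cl)[CH2:6][CH:4]=[CH2:8])=[CH2:7]`

The job in this step is to make C8-C7 and to break C6-B1. As drawn, the reaction is `COC[N+:2]([B-:1](Cl)(Cl)[CH2:6][CH:4]=[CH2:8])=[CH2:7]>>COC[N:2]([B:1](Cl)Cl)[CH2:7][CH2:8][CH:4]=[CH2:6]`. As drawn, from left to right, this step is a transfer of the allyl group from boron to the imine carbon within the adduct of an allylborane with an imine, over a ring of six, giving an aminoborane.

Start with the left side. B1 carries two chlorine atoms, N2 and the allyl group, which it holds through C6, and B1 bears the formal negative charge. N2 bears the formal positive charge, carries the methoxymethyl group and is double-bonded to C7, a methylene end. The allyl group runs from C6 through C4 to C8, and its double bond lies between C4 and C8. On the right side C8 is bonded to C7, and B1 carries only the two chlorine atoms and N2. C4-C6 rises to a double bond, C8-C4 drops to a single bond and N2-C7 drops to a single bond. So the allyl group arrives on C7 through C8, the carbon at its other end. B1, C6, C4, C8, C7 and N2 are the six atoms of the ring at the transition state, and the calculation finds it a chair.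

Two conventions go with the numbers from here on. The setting, unless another is named: electronic energy, B3LYP-D3(BJ)/def2-SVP, the gas phase, with a barrier measured from the minimum at the reactant end of the path. Also, the charges are IAO charges and the bond orders are of Wiberg's kind, in the IAO basis.

C8-C7 and C6-B1 are the two bonds to watch on the climb. Once 25% of the stretch of the path in which the bonds change lies behind, the electronic energy at B3LYP-D3(BJ)/def2-SVP in the gas phase has come to 4.0 kcal/mol above the minimum at the reactant end of the path; C8-C7 measures 2.28 Å (bond order 0.26), C6-B1 measures 1.70 Å (0.78).

Where does the transition state lie? 39% of the stretch of the path in which the bonds change lies before the transition state. In the calculation that saddle point stands at a barrier of 5.2 kcal/mol at B3LYP-D3(BJ)/def2-SVP in the gas phase, in electronic energy, above the minimum at the reactant end of the path. Beside it stands a barrier of 7.9 kcal/mol at ωB97M-V/def2-TZVP//B3LYP-D3(BJ)/def2-SVP in the gas phase, in electronic energy, above the minimum at the reactant end of the path.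

How far have the bond changes come at that point? Judged by how far the bond changes have come at the transition state, 35% on average (under 40% early, over 60% late), the transition state is early; the per cent of the stretch says where it lies on the way, which is another measure. Which of the two bonds has come further there, C8-C7 or C6-B1? At the transition state, C6-B1 is less advanced than C8-C7. Do C8-C7 and C6-B1 change together, or one after the other? Along the path C8-C7 changes before C6-B1. Along the path the bonds change in one stage.

On the way down, look again at C8-C7 and C6-B1. Once 76% of the stretch of the path in which the bonds change lies behind, the electronic energy at B3LYP-D3(BJ)/def2-SVP in the gas phase has come to 9.0 kcal/mol below the minimum at the reactant end of the path; C8-C7 measures 1.59 Å (bond order 0.92), C6-B1 measures 2.21 Å (0.22). The point at 76% of that stretch is not the path's end: its energy stands 13.9 kcal/mol above the minimum at the product end of the path. The step comes out with a reaction energy of -22.9 kcal/mol at B3LYP-D3(BJ)/def2-SVP in the gas phase, in electronic energy, between the minima at the two ends of the path.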